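In the diene `C[C:2]([CH:6]=[CH2:4])=[CH2:9]`, the four-carbon chain runs C9, C2, C6, C4, with double bonds at its two ends: C9 and C4 are methylene ends, C6 bears one hydrogen, and C2 bears a methyl group. The partner `C[C:1](c1ccccc1)=[S:8]` has a carbon-sulfur double bond between C1 and S8, and C1 carries a methyl group and a phenyl group. The product is `C[C:2]1=[CH:6][CH2:4][C@@:1](C)(c2ccccc2)[S:8][CH2:9]1`, a six-membered ring of five carbons and one sulfur. The step drawn here, read from left to right, is a hetero-Diels-Alder reaction of a diene with a thiocarbonyl compound. Two bonds form: C4-C1 joins the methylene end C4 to the thiocarbonyl carbon, and C9-S8 joins the methylene end C9 to sulfur. C1-S8 drops to a single bond. C4-C6 and C2-C9 each drop to a single bond, and C6-C2 rises to a double bond, the one double bond of the new ring. As drawn, sulfur is attached to the diene end whose neighbour is the methyl-bearing C2, and C1, with its methyl and phenyl groups, is attached to the end whose neighbour is C6. The product is drawn with one configuration at C1, where the methyl group, the phenyl group, C4 and S8 meet. The two levels differ in how the energy is computed, not in the structures: the geometries are those of B3LYP-D3(BJ)/def2-SVP; each reaction energy is taken between the separate, relaxed molecules of the two sides; the energies are electronic, in the gas phase. This step's reaction energy reads -35.1 kcal/mol at B3LYP-D3(BJ)/def2-SVP and -38.9 kcal/mol at ωB97M-V/def2-TZVP; the shift is -3.8 kcal/mol. Over 160 counted steps of this class, the median shift is -3.8 kcal/mol, with eight of ten between -5.9 kcal/mol and -1.6 kcal/mol; this step, one of those counted, lies inside that span. Given a further step of the class, take 3.8 kcal/mol off its reaction energy at B3LYP-D3(BJ)/def2-SVP to estimate the one at ωB97M-V/def2-TZVP, give or take 2.2 kcal/mol (how far that span reaches from its median); the margin tells how well the one level can stand in for the other in this class, not how accurate either is; a margin of more than half the median (2.2 kcal/mol on 3.8 kcal/mol) leaves the sign of the shift settled in eight cases of ten and its size open between -5.9 kcal/mol and -1.6 kcal/mol: what carries over is which way, not how far. On this step -35.1 kcal/mol less 3.8 kcal/mol gives -38.9 kcal/mol, which is the value computed at ωB97M-V/def2-TZVP to the tenth; taken over unchanged, the value at B3LYP-D3(BJ)/def2-SVP would lie 3.8 kcal/mol from the one at ωB97M-V/def2-TZVP.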